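The question is which bonds are made and lost in the step `CC(=O)O[C:6](/[CH:4]=[N:8]/C)=[C:5](\C)[CH3:9]>>CC(=O)O/[C:6](=[CH:4]/[NH:8]C)[C:5](C)=[CH2:9]`, and what the calculation gives for it. N8 carries a methyl group and a double bond to C4, and C4 carries one hydrogen and a single bond to C6. C6 bears an acetoxy group, attached through its oxygen, and a double bond to C5. C5 bears two methyl groups, and one of these is C9, the carbon that holds H9. The step drawn here, read from left to right, is a [1,5] sigmatropic shift of hydrogen from a methyl group, cis to the imine carbon and facing the lone pair of nitrogen, to the nitrogen of a 1-azadiene, giving a dienamine. The molecule on the left is both an imine and an enol ester, with its two double bonds joined through the single bond C6-C4. The molecule on the right is an enol ester with an amine nitrogen: N8 holds the former H9, its methyl group and C4, and C9 is a methylene end on C5. H9 passes from C9 to N8, the two ends of the chain C9, C5, C6, C4, N8. The bond H9-N8 is new, and the bond H9-C9 is lost. C9-C5 rises to a double bond, and C6-C4 rises to a double bond. C5-C6 drops to a single bond, and C4-N8 drops to a single bond. The comparison is of electronic energies in the gas phase; both levels are run on one set of geometries, from B3LYP-D3(BJ)/def2-SVP; by reaction energy is meant the difference between the reactant and the product, each at its lowest located minimum. The reaction energy of this step is 4.2 kcal/mol at M06-2X/def2-TZVP, 5.3 kcal/mol at ωB97M-V/def2-TZVP; the shift is +1.1 kcal/mol. Among the 71 steps counted for this class, the shift has a median of +1.1 kcal/mol, eight of ten from +0.7 kcal/mol to +1.4 kcal/mol; this step is among those counted and lies inside that span. For a further step in this class, its reaction energy at M06-2X/def2-TZVP plus 1.1 kcal/mol stands for the one at ωB97M-V/def2-TZVP, usually to within 0.4 kcal/mol (how far that span reaches from its median); the margin tells how well the one level can stand in for the other in this class, not how accurate either is. Worked on this step, 4.2 kcal/mol plus 1.1 kcal/mol makes 5.3 kcal/mol: the value at ωB97M-V/def2-TZVP, to the tenth.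

How often such an estimate holds was counted on some computed cases of the class; for further cases it may hold less often.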